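The forecaster thought first of a cyclic transfer on seeing `C[N:8](O)[C:9](=O)[C:3](C)(C)[C:7]#N`. The drawn structures say what has to happen. The cyano carbon C7 sits on the quaternary carbon C3, which also carries two methyl groups and the carbonyl carbon C9. C9 is bound to N8, the nitrogen with a methyl and a hydroxyl group. The products are `C[C:3](C)=[C:9]=O` and `C[N:8](O)[C:7]#N`. N8-C7 forms, C3-C7 breaks, N8-C9 breaks, and C3-C9 rises to a double bond. The four atoms C3, C7, N8 and C9 make up the ring in which all this takes place.

How costly would the attack of the nitrogen be? The forecaster reasoned that the lone pair on N8 would have to add to the cyano carbon. It thought that the hydroxyl group and the neighbouring carbonyl group would leave this nitrogen only a moderate nucleophile. The forecaster judged the carbon-carbon bond at the quaternary centre to be a strong one, and it expected some help from the two methyl groups toward the new double bond. It argued that bending the linear cyano carbon into a four-membered array should add to the cost. From all this the forecaster expected a high barrier.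

Where on the path would the saddle point lie? The forecaster reasoned that two bonds are given up for what it judged a poorer return, so the transition state should lie toward the products. It pictured C3-C7 as already stretched there, and it expected N8-C7 to be the closer of the two contacts, though still long for a bond.

Now the geometry of the optimised saddle point. For the new bond to nitrogen, the calculation has an N8-C7 distance of 1.50 Å at the transition state, against an N8-C7 distance of 1.34 Å at the product end of the path. The blind forecast of 1.90 Å for N8-C7 at the transition state came out 0.40 Å too long.

What of the bond that releases the cyano group? It starts from a C3-C7 distance of 1.47 Å at the reactant end of the path and reaches a C3-C7 distance of 1.67 Å at the transition state. On this second distance, the forecast of 2.05 Å for C3-C7 came out 0.38 Å too long.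

The amide bond is the third to ask about. The computed structures show an N8-C9 distance of 1.37 Å at the reactant end of the path and an N8-C9 distance of 2.15 Å at the transition state.

How far has each bond come? For what follows, charges are IAO charges and bond orders are Wiberg bond orders in the IAO basis, at B3LYP-D3(BJ)/def2-SVP. In the calculation, N8-C7 stands at 71% of its change in bond order at the transition state, and N8-C9 stands at 75% of its change in bond order. For the carbon-carbon bond, C3-C7 stands at 34% of its change in bond order. Over all of them, the three forming and breaking bonds have made 60% of their change in bond order on average. As to the place of the saddle point, the blind forecast that the transition state would be late does not hold: this is a central transition state.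

How high is the climb? A word on conventions: what follows is electronic energy at ωB97M-V/def2-TZVP on geometries from B3LYP-D3(BJ)/def2-SVP in the gas phase wherever nothing else is named, with each barrier counted from the minimum at the reactant end of the path. The reaction as a whole comes with a reaction energy of 38.3 kcal/mol in electronic energy between the minima at the two ends of the path at ωB97M-V/def2-TZVP//B3LYP-D3(BJ)/def2-SVP in the gas phase. The optimisation level itself yields a barrier of 81.0 kcal/mol in electronic energy above the minimum at the reactant end of the path at B3LYP-D3(BJ)/def2-SVP in the gas phase. The saddle point stands at a barrier of 84.0 kcal/mol in electronic energy above the minimum at the reactant end of the path at ωB97M-V/def2-TZVP//B3LYP-D3(BJ)/def2-SVP in the gas phase. For this height, the blind forecast of 48.0 kcal/mol for the barrier in electronic energy above the minimum at the reactant end of the path at ωB97M-V/def2-TZVP//B3LYP-D3(BJ)/def2-SVP in the gas phase came out 36.0 kcal/mol too low.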